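`C[Si](C)(C)C/[C:4](=[CH:7]/[CH:6]=[CH2:1])[CH:3]=[CH2:9]`

What stands at the reacting carbons: C4 carries a trimethylsilylmethyl group, joined through its methylene carbon, and it also carries the vinyl unit made of C3 and C9. C1 and C9 are bare methylene ends with two hydrogens each, while C3, C6 and C7 bear one hydrogen each. The reaction as drawn: `C[Si](C)(C)C/[C:4](=[CH:7]/[CH:6]=[CH2:1])[CH:3]=[CH2:9]>>C[Si](C)(C)C[C:4]1=[CH:3][CH2:9][CH2:1][CH:6]=[CH:7]1`. As drawn, from left to right, this step is a 6 pi electrocyclic ring closure.

Reactant `[CH2:1]=[CH:6]/[CH:7]=[C:4](\[CH:3]=[CH2:9])C[Si](C)(C)C`: an open chain of six carbons with three double bonds in a row, C9 to C3, C4 to C7 and C6 to C1, and single bonds joining C3 to C4 and C7 to C6. Note the drawn geometry at the central double bond: C3 and C6 are cis across it, and the trimethylsilylmethyl group is trans to C6. So the substituent is on an inner carbon of the chain, on neither of the two ends that meet. C1 and C9 are the atoms to watch. C1-C9 forms, and it is the one new bond between atoms that were unconnected; no bond breaks. C1-C6 drops to a single bond, C3-C9 drops to a single bond, and C7-C4 drops to a single bond. C6-C7 rises to a double bond, and C4-C3 rises to a double bond. Product `C[Si](C)(C)C[C:4]1=[CH:3][CH2:9][CH2:1][CH:6]=[CH:7]1`: a six-membered carbon ring closed by C1-C9, with two ring double bonds, and C4 now a ring carbon bearing the trimethylsilylmethyl group.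

Geometries from B3LYP-D3(BJ)/def2-SVP; on them electronic energies in the gas phase, barriers from the reactant at its lowest located minimum. Between B3LYP-D3(BJ)/def2-SVP and B3LYP-D3(BJ)/def2-TZVP this step's barrier moves by +0.6 kcal/mol: from 28.1 kcal/mol to 28.7 kcal/mol. The 171 steps of its class computed alike show +0.6 kcal/mol in the median for that change, eight of ten between +0.1 kcal/mol and +1.0 kcal/mol: this step lies inside that span. What to allow for on a next step of this class computed alike: 0.5 kcal/mol around the barrier at B3LYP-D3(BJ)/def2-SVP with the class's median added, as in eight of ten or more of these steps. For this step too the sum came within the allowance: 28.7 kcal/mol, 0.0 kcal/mol from its barrier at B3LYP-D3(BJ)/def2-TZVP.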